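`C/[N+:9]([CH2-:8])=[CH:1]\C#N.C[Se][CH:3]=[CH2:7]>>C[Se][C@H:3]1[CH2:8][N:9](C)[C@@H:1](C#N)[CH2:7]1`

`C/[N+:9]([CH2-:8])=[CH:1]\C#N.CC(C)(C)[CH:3]=[CH2:7]>>CC(C)(C)[C@@H:3]1[CH2:8][N:9](C)[C@H:1](C#N)[CH2:7]1`

The pair shown is made of two reactions of a single class: from left to right as drawn, a 1,3-dipolar cycloaddition of an azomethine ylide to an alkene each time.

Same in both: the azomethine ylide `[CH2-:8]/[N+:9](C)=[CH:1]/C#N` on the left-hand side. N9 carries a methyl group, the formal plus charge and a double bond to C1, C1 carries the cyano group, and C8 is a methylene end with the formal minus charge. Beside it on the left stands an alkene with its double bond between C3 and C7, and C7 is a bare methylene end. The right-hand side of each member is one neutral molecule, a five-membered ring running C1, C7, C3, C8, N9.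

New on the right are C1-C7 and C8-C3, two single bonds that join the two left-hand molecules. C7-C3 drops to a single bond. The ylide's carbon-nitrogen double bond is drawn single on the right, and both formal charges are gone.

The one changed group stands on C3: in the methylseleno member it is methylseleno, bonded through selenium, and in the tert-butyl member it is tert-butyl, bonded through its quaternary carbon. On the left-hand side it sits on C3, an alkene carbon next to C7. On the right-hand side it sits on the ring atom C3, directly on an end of the new bond C8-C3 and next to C7.

A reaction energy is, for both members, the difference between the separate, relaxed molecules of the two sides, left-hand side subtracted from right-hand side; reactants and products keep the structures optimised at B3LYP-D3(BJ)/def2-SVP, where their harmonic frequencies are computed as well; lower means more negative or less positive, and a lower member is named only where the two differ by more than 1.0 kcal/mol; the level B3LYP-D3(BJ)/def2-SVP and the gas phase are common to the four reaction energies; free energy is meant at 298.15 K, with each molecule as an ideal gas at 1 atm; a product that is one molecule has less free motion than the two reactants had, and only the free energy counts that loss of entropy.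

The methylseleno member's reaction energy in electronic energy amounts to -56.0 kcal/mol, the tert-butyl member's to -57.8 kcal/mol: a difference of 1.8 kcal/mol, and the tert-butyl member lies lower.

For the reaction energy in free energy the calculation returns -38.0 kcal/mol for the methylseleno member and -38.4 kcal/mol for the tert-butyl member; the two differ by 0.4 kcal/mol: too close to call.

Run the tert-butyl member's reaction forwards and the methylseleno member's backwards, on paper: the energy of that exchange is the tert-butyl member's reaction energy less the methylseleno member's.

On going from electronic energy to free energy the reaction energy of the methylseleno member shifts by +18.0 kcal/mol, the one of the tert-butyl member by +19.4 kcal/mol: the difference goes from -1.8 kcal/mol to -0.4 kcal/mol, a change of 1.4 kcal/mol.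

From 354 reactions of this class 381 pairs were formed and counted: this change of the kind of energy shifts a reaction energy by 18.6 kcal/mol and the difference within a pair by 0.5 kcal/mol, median sizes; in eight pairs out of ten the difference changes by at most 1.0 kcal/mol; 298 pairs can be ranked in electronic energy, and in free energy the ranking is unchanged in 278, reversed in none and lost, as too close, in 20; this pair was itself counted.

If the pair is a new one of this class, carry the difference in electronic energy over unchanged; eight times out of ten the difference in free energy lies within 1.0 kcal/mol of that; of the 298 ranked pairs the ranking survives in 278; the 0.5 kcal/mol of a difference compares with 18.6 kcal/mol for a reaction energy on its own: at least double; the 1.0 kcal/mol reflects how the differences scatter, not how accurate the harmonic treatment is.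

This pair's own difference changes by 1.4 kcal/mol between the two settings, outside the rule's 1.0 kcal/mol; in electronic energy the lower reaction energy belongs to the tert-butyl member; in free energy the call is too close.

How often such an estimate holds was counted on some computed cases of the class; for further cases it may hold less often.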